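`CC(C)/[CH:9]=[S+:2]/[O-:8].Clc1cccc([CH:3]=[CH2:5])c1`

Start with the ring of five atoms in which the bonds change: C9, S2 and O8 belong to one partner, C3 and C5 to the other. Here is the reaction as drawn: `CC(C)/[CH:9]=[S+:2]/[O-:8].Clc1cccc([CH:3]=[CH2:5])c1>>CC(C)[C@H:9]1[S:2][O:8][CH2:5][C@H:3]1c1cccc(Cl)c1`. The step drawn here, read from left to right, is a 1,3-dipolar cycloaddition of a sulfine (a thiocarbonyl oxide) to an alkene.

Now read the drawing with me. On the left, C9 carries the isopropyl group, one hydrogen and a double bond to S2, and S2 is bonded to O8; S2 has a positive formal charge, O8 a negative one. In the other partner, C3 bears one hydrogen, the chlorophenyl ring and a double bond to the methylene end, C5. The chlorine stands meta on that ring, counted from the carbon bonded to C3. Now walk round the ring on the right: C9 is joined to S2, S2 to O8, O8 to C5, C5 to C3, and C3 back to C9. You can see that C9-C3 and O8-C5 are the two new bonds. C9-S2 drops to a single bond, and C3-C5 drops to a single bond. The formal charges are gone on the right. The isopropyl group stays on C9 and the chlorophenyl ring stays on C3.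

You need two conventions for what comes next. Unless something else is named, an energy here is an electronic energy at B3LYP-D3(BJ)/def2-SVP in the gas phase, and a barrier is counted from the complex of the two partners. Bond orders are Wiberg bond orders in the IAO basis.

Keep your eye on the two new bonds, C9-C3 and O8-C5, and on the energy beside them. 3% into the stretch of the path in which the bonds change, the electronic energy at B3LYP-D3(BJ)/def2-SVP in the gas phase stands at 7.6 kcal/mol above the complex of the two partners; C9-C3 is 2.77 Å long (bond order 0.05), O8-C5 is 2.53 Å long (0.08).

At the transition state C9, S2, O8, C5 and C3 form a ring of five atoms, and its shape is endo. Where does the transition state lie? The transition state comes at 50% of the stretch of the path in which the bonds change. Judged by how far the bond changes have come, the transition state is early.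

How high is the barrier? The calculation finds a barrier in electronic energy above the complex of the two partners at B3LYP-D3(BJ)/def2-SVP in the gas phase that comes to 17.5 kcal/mol. Beside it stands a barrier in electronic energy above the complex of the two partners at ωB97M-V/def2-TZVP//B3LYP-D3(BJ)/def2-SVP in the gas phase that comes to 24.1 kcal/mol. The path has a single stage.

Now take the other side of the transition state, and look again at C9-C3 and O8-C5. 98% into the stretch of the path in which the bonds change, the electronic energy at B3LYP-D3(BJ)/def2-SVP in the gas phase stands at 15.0 kcal/mol below the complex of the two partners; C9-C3 is 1.76 Å long (bond order 0.88), O8-C5 is 1.46 Å long (0.94). The point at 98% of that stretch is not the path's end: its energy stands 12.5 kcal/mol above the minimum at the product end of the path. The step as drawn has a -27.5 kcal/mol reaction energy in electronic energy between the minima at the two ends of the path at B3LYP-D3(BJ)/def2-SVP in the gas phase. A basis as small as def2-SVP describes oxidised sulfur poorly. This step's reaction energy is better taken from ωB97M-V/def2-TZVP, which on the same geometries gives -23.1 kcal/mol.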